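I put `[H]/[N:6]=[C:5](/C)N.N[CH:1]=[O:3]>>C[C:5]1(N)[O:3][CH:1](N)[NH:6]1`, the first reaction, next to `C[C:12](C)=[N:8][N:11]=[CH2:7]>>C[C:12]1(C)[N:8]=[N:11][CH2:7]1`, the second reaction. Do these two barriers keep their order, and their distance from one another, when I walk them from electronic energy to free energy?

I leave that open and read the drawings. The first reaction starts from two molecules. One is `[H]/[N:6]=[C:5](/C)N`. Its carbon C5 bears a methyl group and an amino group. C5 is double-bonded to N6, and N6 carries one hydrogen. The other molecule is `N[CH:1]=[O:3]`. Its carbon C1 bears a hydrogen and an amino group. C1 is double-bonded to O3. I have, then, a carbon-nitrogen double bond in one molecule and a carbon-oxygen double bond in the other.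

Now the product, `C[C:5]1(N)[O:3][CH:1](N)[NH:6]1`. It is a ring of four atoms. Going round it, I meet C5, O3, C1 and N6. I check which links are new. N6-C1 forms. C5-O3 forms. That makes two new bonds, each from a carbon of one molecule to a heteroatom of the other. I turn to the old double bonds. C1-O3 drops to a single bond. C5-N6 drops to a single bond. N6 keeps its hydrogen. Both amino groups and the methyl group stay on their carbons. What is there at the end and was not at the start is a saturated ring, with single bonds all the way round.

The second reaction starts from one molecule, `C[C:12](C)=[N:8][N:11]=[CH2:7]`. I read it as a chain of four atoms: C12, N8, N11, C7. C12 bears two methyl groups and is double-bonded to N8. N8 is singly bonded to N11. N11 is double-bonded to C7, a methylene end. The product is `C[C:12]1(C)[N:8]=[N:11][CH2:7]1`. Again I count a ring of four atoms. C12-C7 forms, and with it the two carbon ends of the chain are joined. That is the one new bond. C12-N8 drops to a single bond. C7-N11 drops to a single bond. N8-N11 rises to a double bond. New at the end are the ring and a nitrogen-nitrogen double bond inside it.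

Where are the two alike? Each begins with two double bonds. Each ends in a four-membered ring. In each, the reacting atoms form a ring of four atoms at the transition state. Where do they part? The ring of the first reaction holds one oxygen, one nitrogen and two carbons. The ring of the second reaction holds two nitrogens and two carbons. The new bonds of the first reaction run from carbon to nitrogen and from carbon to oxygen. The new bond of the second reaction runs from carbon to carbon. The product of the first reaction has single bonds alone. The product of the second reaction still has one double bond, moved to a new place. Amino groups hang on the first reaction's carbons, methyl groups alone on the second's. The two differ in many things.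

One thing I can count straight off the drawings: two molecules go into the first reaction, one into the second reaction; in neither is a hydrogen among the atoms whose bonds form or break.

Now I need energies, and a convention for them. The level is ωB97M-V/def2-TZVP on geometries from B3LYP-D3(BJ)/def2-SVP in the gas phase throughout; the first reaction's barriers are counted from the separated molecules, the second's from the minimum at the reactant end of the path. Temperature 298.15 K; zero-point and thermal terms from the frequencies at B3LYP-D3(BJ)/def2-SVP. The first reaction's barrier in kcal/mol: electronic energy 34.7; with zero-point energy 36.7; enthalpy 35.6; free energy (harmonic, 1 atm) 49.2; free energy (low modes after Grimme, 1 M) 47.4. The barrier of the second reaction, kind by kind, in kcal/mol: 49.4 (electronic energy), 48.8 (with zero-point energy), 48.2 (enthalpy), 49.8 (free energy, harmonic, 1 atm), 49.6 (free energy, low modes after Grimme, 1 M).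

What does zero-point energy do to each barrier? Adding zero-point energy moves the second reaction's barrier by -0.6 kcal/mol and the first reaction's by +2.0 kcal/mol: the second reaction's step is the lower by 2.6 kcal/mol. Which step along the five kinds is the largest in size? The calculation finds that the largest single step in size is the same in both reactions, the entropy term: +13.6 kcal/mol in the first, +1.6 kcal/mol in the second. I look at that step by itself: going from enthalpy to free energy (harmonic, 1 atm) moves the first reaction's barrier by +13.6 kcal/mol and the second reaction's by +1.6 kcal/mol: the first reaction's step is the higher by 12.0 kcal/mol. One change is left, the standard state. From 1 atm to 1 M: the first reaction's free-energy barrier, in which two molecules become one saddle point, falls by 1.9 kcal/mol at 298.15 K (RT ln 24.46); the second reaction's, in which one species goes in, stays as it is. I go back to my opening question. From one end of the walk to the other, in electronic energy the second reaction's barrier is the higher by 14.7 kcal/mol, in free energy (low modes after Grimme, 1 M) by 2.2 kcal/mol: the gap has shrunk by 12.5 kcal/mol. Is this pair alone among pairs of its kind? As in 100 of 100 pairs of this kind, the reaction from two molecules has the higher step from enthalpy to free energy. At the saddle point the two partners are one structure: what were free motions of two whole molecules are vibrations of one; that costs entropy, and so free energy at 298.15 K.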